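Start with what the drawing shows. The reactant `[H]/N=C/[C:6](=[CH2:2])[N:7](N)[NH2:4]` has a carbon, C6, that carries three things: a terminal methylene carbon C2 through a double bond, an imine side arm, and the nitrogen N7. N7 in turn bears two amino groups, and one of them is N4 with the hydrogen H4. In the product `[H]/N=C/[C-:6]([CH3:2])[N+:7]([NH-:4])=[NH2+]` that hydrogen sits on C2, which has become a methyl group. C6 is drawn with a negative charge, N7 with a positive one, N4 with a negative one, and the other amino nitrogen is drawn doubly bonded to N7 with a positive charge of its own. Two bonds must change as drawn: C2-H4 forms and N4-H4 breaks. The atoms N4, N7, C6, C2 and H4 make up a ring of five atoms at the transition state.

What would one make of this from the structures alone? The forecaster reasoned that a product with so many separated charges should lie high above the neutral reactant in the gas phase. It mistakenly thought that the imine arm on C6 would do little for the carbanion (a conjugated imine in fact stabilises a carbanion by spreading its charge onto nitrogen), and it reasoned that the amino group on N7 could not take away the positive charge there. From a product so costly the forecaster concluded that the transition state would be late, with the hydrogen expected to be nearly across at the top. The forecaster argued that the bond from nitrogen to hydrogen would stretch readily, while the new bond to carbon should gain only once the hydrogen is close, so it expected N4-H4 to change before C2-H4. The forecaster pictured one hydrogen moving over one saddle, so the path should run in one stage. Because of the charge separation, the forecaster expected a very high barrier.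

Now along the path. Two conventions are needed: unless something else is named, an energy here is an electronic energy at B3LYP-D3(BJ)/def2-SVP in the gas phase, and a barrier is counted from the minimum at the reactant end of the path, and bond orders are Wiberg bond orders in the IAO basis. The place to look at the reactant end is H4 and its two partners: 1% into the stretch of the path in which the bonds change, the electronic energy at B3LYP-D3(BJ)/def2-SVP in the gas phase stands at 12.6 kcal/mol above the minimum at the reactant end of the path; C2-H4 is 2.08 Å long (bond order 0.05), N4-H4 is 1.04 Å long (0.87). Next comes the top of the climb, where the calculation gives a barrier of 30.7 kcal/mol in electronic energy above the minimum at the reactant end of the path at B3LYP-D3(BJ)/def2-SVP in the gas phase. On the same geometries the second method gives a barrier of 36.8 kcal/mol in electronic energy above the minimum at the reactant end of the path at ωB97M-V/def2-TZVP//B3LYP-D3(BJ)/def2-SVP in the gas phase. On the height: the blind forecast of 55.0 kcal/mol for the barrier in electronic energy above the minimum at the reactant end of the path at B3LYP-D3(BJ)/def2-SVP in the gas phase lies 24.3 kcal/mol over the calculated value.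

Where on the path does this top lie? As the calculation has it, the transition state comes at 58% of the stretch of the path in which the bonds change. On its position: the blind forecast that the transition state would be late does not hold: judged by how far the bond changes have come, the transition state is central. How do the two bonds to H4 stand there? By the bond orders, at the transition state, N4-H4 and C2-H4 are about equally far along. On the sequence: the blind forecast that N4-H4 would change before C2-H4 along the path stays open: the calculation does not settle it. On the shape of the path: the forecast that the path would run in one stage holds: along the path the bonds change in one stage.

What remains is the product end, where the same two distances around H4 are the thing to read: 97% into the stretch of the path in which the bonds change, the electronic energy at B3LYP-D3(BJ)/def2-SVP in the gas phase stands at 6.9 kcal/mol above the minimum at the reactant end of the path; C2-H4 is 1.11 Å long (bond order 0.88), N4-H4 is 1.92 Å long (0.06).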